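I look first at the groups beside the metal. Here is the step: `CSC[C:4](c1cnccn1)=[O:5].[RuH2:3]<-1<-2(<-[C-]#[O+])<-[NH:1](CC[P]1(C)C)CC[P]2(C)C>>CSC[C@H:4](c1cnccn1)[O-:5].[RuH+:3]<-1<-2(<-[C-]#[O+])<-[P](CC[NH:1]1CC[P]2(C)C)(C)C`. At the start Ru3 bears carbon monoxide and an amine pincer with two dimethylphosphino arms. In the drawing an arrow marks a bond for which the ligand gives both electrons. I also find H3 and an unnamed hydride on Ru3, and H1 on N1. Each pincer arm runs from N1 through an ethane link to a phosphorus atom, and each arm closes a ring through Ru3.

Now the other partner. It is a ketone. C4 carries O5, a pyrazine ring and a methylene, and that methylene leads to a sulfur with a methyl group. In the drawing, neither the sulfur nor the ring nitrogens bond to the metal. At the start the two molecules lie together as one complex. The origin of energies and geometries is OrbMol v2 (a neural network potential).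

Next I ask which atoms move. By the drawing, C4-H3 forms, and Ru3-H3 breaks. What happens here is the shift of a hydride from a ruthenium pincer complex to a carbonyl group, as far as the ion pair. In the final drawing, the unnamed hydride and the carbon monoxide remain on Ru3. O5 is now an alkoxide oxygen with a negative charge, Ru3 bears a positive charge, and C4 has a fixed configuration.

The drawing leaves me some questions. How far has H3 travelled at the saddle point? Does N1 stay on Ru3 there? Does O5 already reach toward H1? Does H1 leave N1 at the end? Do the ions part? Does H3 let go of Ru3 fully? How tall is the barrier?

Bond lengths at the start and the end are left out, as too few were checked. I walk along the path now. C4-H3 is 1.66 Å in the transition state, and Ru3-H3 stands at 1.77 Å in the transition structure. The angle Ru3-H3-C4 measures 142° at the saddle. O5-C4 stands at 1.25 Å in the transition state. Ru3-N1 is 2.18 Å at the saddle. I turn to the other hydrogen. O5···H1 is 2.08 Å at the saddle point, and at the transition state N1-H1 measures 1.02 Å. The angle N1-H1-O5 measures 144° at the saddle.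

I reach the last structure. At the end H1 is still on N1 and holds O5, and the two ions lie together as a pair. At the end H3 still bridges to Ru3, though no bond is drawn.

Energies come last. OrbMol v2 imitates ωB97M-V in def2-TZVPD. Zero-point energy is left out of the electronic energies, while a hydrogen moves in this step. Numbers mean gas-phase electronic energy, counted from the first minimum; each electronic energy includes a correction from a small network trained on similar steps at ωB97M-V/def2-TZVPD. I read a barrier of 4.2 kcal/mol. The barrier is counted from a single arrangement and conformer of the partners, and a lower one may exist. Counted from the start, the final form is 1.0 kcal/mol lower. My profile also gives 5.2 kcal/mol for the reverse step. This is a single step of the cycle, from a complex taken as formed.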